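What does this bridged lactone have to do to lose carbon dioxide, and how high is the barrier? Read the groups round the reacting atoms off the drawing: `COC(=O)[C@@H]1C[C@@H:6]2[CH:2]=[CH:5][C@@:9]1(C(=O)OC)[C:3](=O)[O:4]2>>COC(=O)[C@@H]1C[CH:6]=[CH:2][CH:5]=[C:9]1C(=O)OC.O=[C:3]=[O:4]`. The step drawn here, read from left to right, is a retro-Diels-Alder loss of carbon dioxide from the bicyclic adduct of a 2-pyrone and an alkene.

C9 is a bridgehead with no hydrogen: it bears a methyl ester, the lactone carbonyl carbon C3, the alkene carbon C5 and a ring carbon that carries the other methyl ester. C6, the opposite bridgehead, bears one hydrogen, the lactone oxygen O4, the alkene carbon C2 and a ring methylene group. Three bridges of two atoms each join C9 and C6: the alkene pair C5 and C2, the lactone pair C3 and O4, and the saturated pair made up of the ester-bearing carbon and the methylene.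

Two bonds break, C9-C3 and C6-O4, and each of them ties the lactone bridge to a bridgehead. C3 departs with O4 and its carbonyl oxygen as carbon dioxide, in which O4-C3 rises to a double bond. The ring left behind has six members, all carbon. In that ring, C9-C5 rises to a double bond and C2-C6 rises to a double bond, while C5-C2 drops to a single bond. C9 now bears its methyl ester as its one substituent, and C5, C2 and C6 each bear one hydrogen.

Electronic energies in the gas phase, barriers from the reactant at its lowest located minimum; both levels on geometries from B3LYP-D3(BJ)/def2-SVP. This step's barrier is 28.7 kcal/mol at B3LYP-D3(BJ)/def2-SVP and 26.5 kcal/mol at B3LYP-D3(BJ)/def2-TZVP: it moves by -2.2 kcal/mol. For that change the class's median is -2.4 kcal/mol over 244 steps computed alike; eight of ten lie between -3.0 kcal/mol and -1.9 kcal/mol; this step lies inside that span. For a next step of this class computed alike, add the class's median to its barrier at B3LYP-D3(BJ)/def2-SVP and allow 0.6 kcal/mol either way for the barrier at B3LYP-D3(BJ)/def2-TZVP: the sum lay that near in eight of ten or more of the steps counted. Taken as it is, this step's barrier at B3LYP-D3(BJ)/def2-SVP misses the one at B3LYP-D3(BJ)/def2-TZVP by 2.2 kcal/mol; with the median added it reads 26.3 kcal/mol and misses by 0.2 kcal/mol: within the allowance. This step belongs to the 244 steps counted. This step's barrier is better taken from ωB97M-V/def2-TZVP, which on the same geometries gives 35.6 kcal/mol.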